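`CC[C:8]1=[CH:7][C:9](=O)[C:2]1(C)C`

An ethyl group sits on C8, a single hydrogen on C7, a carbonyl oxygen on C9 and two methyl groups on C2 in the reaction `CC[C:8]1=[CH:7][C:9](=O)[C:2]1(C)C>>CC[C:8]([CH:7]=[C:9]=O)=[C:2](C)C`. The step drawn here, read from left to right, is an electrocyclic ring opening of a cyclobutenone to a vinylketene. The reactant `CC[C:8]1=[CH:7][C:9](=O)[C:2]1(C)C` is built on a ring of four carbon atoms, and going round that ring one meets C2, C8, C7 and C9. Its one carbon-carbon double bond is C7-C8, which places the ethyl group on an alkene carbon and the hydrogen on the other. C9 is the ketone carbon of the ring, bonded to C7 on one side and to C2 on the other. C2 is the saturated ring atom: it bears no hydrogen, and its four bonds run to C8, to C9 and to the two methyl carbons. The carbon bearing the ethyl group and the carbon bearing the two methyl groups are thus direct neighbours in the ring, and the ketone carbon closes the ring at C2. Nothing is added or removed in this step: reactant and product are isomers, each with eight carbon atoms and one oxygen atom. No new bond forms between atoms that were apart. C9-C2 breaks, and the ring is gone. C9-C7 rises to a double bond, C8-C2 rises to a double bond, and C7-C8 drops to a single bond. New in the open-chain product is a ketene unit, in which C7 bears its hydrogen and C9 bears its oxygen through a carbon-oxygen double bond that is drawn the same on both sides. Also new is an alkene whose two carbons, C8 and C2, bear no hydrogen, with the ethyl group on C8 and the two methyl groups on C2. In this class one molecule passes through the saddle point; level, geometries and harmonic frequencies: B3LYP-D3(BJ)/def2-SVP; an ideal gas, 298.15 K, 1 atm; barriers count from the reactant at its lowest located minimum. A Gibbs free energy of activation adds to the electronic barrier the changes in zero-point energy, thermal enthalpy and, times minus the temperature, entropy. This reaction's barrier: 28.6 kcal/mol in electronic energy, 26.8 kcal/mol in free energy; the correction is -1.8 kcal/mol. One molecule keeps its translation and nearly all its rotation: the entropy term alone comes to -0.1 kcal/mol. Four in five of 606 counted reactions of the class show a correction from -2.4 kcal/mol to -1.3 kcal/mol, median -1.8 kcal/mol; here it lies inside that range. Among these reactions a correction of -1.8 kcal/mol brought the electronic barrier to the one in free energy, within a margin of 0.6 kcal/mol, in at least four cases in five. For this reaction the median correction gives 26.8 kcal/mol, the computed barrier 26.8 kcal/mol: a gap of 0.0 kcal/mol, inside the margin.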